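Question: which bonds change in this step, how large is its barrier in two kinds of calculation, and what is to be allowed for on a next step of its class?

As drawn in `[CH:4]#[N+:2][CH2-:5].Fc1c(F)c(F)c([C:6]#[CH:8])c(F)c1F>>Fc1c(F)c(F)c([C:6]2=[CH:8][CH2:5][N:2]=[CH:4]2)c(F)c1F`, one hydrogen sits on C4 and two hydrogens sit on C5, with N2 between these two carbons, while on the other partner a pentafluorophenyl ring sits on C6 and one hydrogen sits on C8.

As drawn, from left to right, this step is a 1,3-dipolar cycloaddition of a nitrile ylide to an alkyne.

The ylide `[CH:4]#[N+:2][CH2-:5]` is a chain of three heavy atoms, C4, N2 and C5. C4 is triply bonded to N2, which carries the formal positive charge. C5 is a methylene end, singly bonded to N2, and it carries the formal negative charge. The alkyne `[CH:8]#[C:6]c1c(F)c(F)c(F)c(F)c1F` has a triple bond between C6 and C8, with a hydrogen at its open end, C8. The benzene ring on C6 bears a fluorine atom at each of its five remaining positions.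

Two bonds form, and none breaks as drawn. C4, the carbon with one hydrogen, joins the ring-bearing C6 in the new bond C4-C6. The methylene end C5 joins C8 in the new bond C5-C8. C6-C8 is a triple bond in the alkyne and a double bond in the product.

The product `Fc1c(F)c(F)c([C:6]2=[CH:8][CH2:5][N:2]=[CH:4]2)c(F)c1F` holds a new five-membered ring of C4, C6, C8, C5 and N2. In it C4 is doubly bonded to N2, C5 is a ring methylene, and the formal charges are gone.

Geometries from B3LYP-D3(BJ)/def2-SVP; on them electronic energies in the gas phase, barriers from the separated molecules.

4.2 kcal/mol at B3LYP-D3(BJ)/def2-SVP, 5.8 kcal/mol at B3LYP-D3(BJ)/def2-TZVP: this step's barrier moves by +1.6 kcal/mol between the two.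

That move has a median of +1.6 kcal/mol in its class (50 steps computed alike) and runs from +1.3 kcal/mol to +2.2 kcal/mol in eight of ten: this step lies inside that span.

The barrier at B3LYP-D3(BJ)/def2-SVP with the class's median added came within 0.6 kcal/mol of the barrier at B3LYP-D3(BJ)/def2-TZVP in eight of ten or more of these steps: allow for as much on a next step of the class.

For this step too the sum came within the allowance: 5.8 kcal/mol, 0.0 kcal/mol from its barrier at B3LYP-D3(BJ)/def2-TZVP; without the median added the miss is 1.6 kcal/mol; this step is one of the 50 steps counted.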